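Notes for later. Start at the reactant end, with the two partners as drawn: `N#CC/[CH:2]=[S+:5]/[O-:7].FC(F)(F)[C:4]#[C:1]C(F)(F)F>>N#CC[C@H:2]1[S:5][O:7][C:1](C(F)(F)F)=[C:4]1C(F)(F)F`

The left-hand partner holds a chain of three atoms, C2, S5 and O7. C2 is double-bonded to S5 and carries one hydrogen and a methylene that ends in the cyano group. S5 bears the formal plus charge, and O7, bonded to S5 alone, bears the formal minus charge. The other partner has a triple bond between C4 and C1, and each of these two carbons carries a trifluoromethyl group.

As drawn, from left to right, this step is a 1,3-dipolar cycloaddition of a sulfine (a thiocarbonyl oxide) to an alkyne.

Reading across to the right-hand side: C2 is now bonded to C4 and O7 to C1, so the drawn product holds a ring of five atoms, C2, S5, O7, C1 and C4. Two bonds form, C2-C4 and O7-C1. C2-S5 drops to a single bond. C4-C1 drops to a double bond inside the ring. No formal charges are left on the right.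

Three things stay open. How high is the climb? Where along the path does the transition state lie? And do C2-C4 and O7-C1 change together or one after the other?

For these notes, barriers are counted from the complex of the two partners; unless something else is named they are given in electronic energy, in the gas phase, at B3LYP-D3(BJ)/def2-SVP. Also, the bond orders are of Wiberg's kind, in the IAO basis.

The thing to look at is the pair of distances between the atoms that end up bonded, C2 to C4 and O7 to C1. 2% into the stretch of the path in which the bonds change, the electronic energy at B3LYP-D3(BJ)/def2-SVP in the gas phase stands at 6.0 kcal/mol above the complex of the two partners; C2-C4 is 2.77 Å long (bond order 0.05), O7-C1 is 2.47 Å long (0.08).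

Now the top of the climb: where on the stretch does the saddle point sit? The transition state comes at 41% of the stretch of the path in which the bonds change. And what about the bonds at that spot? Judged by how far the bond changes have come, the transition state is early.

How high is it? The calculation gives a 12.3 kcal/mol barrier in electronic energy above the complex of the two partners at B3LYP-D3(BJ)/def2-SVP in the gas phase. Beside it stands a 19.1 kcal/mol barrier in electronic energy above the complex of the two partners at ωB97M-V/def2-TZVP//B3LYP-D3(BJ)/def2-SVP in the gas phase.

Back to the pair of new bonds, compared at the saddle point. O7-C1 and C2-C4 are about equally far along at the transition state. Then the marker for each bond on its own: C2-C4 is half changed at 55% of the stretch of the path in which the bonds change, and O7-C1 is half changed at 55% of that stretch.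

One more question on the energy profile: how many stages does the path have? The path runs in one stage.

Near the far side of the stretch, look again at the same two distances and their bond orders. 98% into the stretch of the path in which the bonds change, the electronic energy at B3LYP-D3(BJ)/def2-SVP in the gas phase stands at 37.4 kcal/mol below the complex of the two partners; C2-C4 is 1.62 Å long (bond order 0.95), O7-C1 is 1.37 Å long (1.06). The point at 98% of that stretch is not the path's end: its energy stands 28.4 kcal/mol above the minimum at the product end of the path. The whole path carries a reaction energy of -65.8 kcal/mol in electronic energy between the minima at the two ends of the path at B3LYP-D3(BJ)/def2-SVP in the gas phase. The def2-SVP basis is too small for the bonds of oxidised sulfur. This step's reaction energy is better taken from ωB97M-V/def2-TZVP, which on the same geometries gives -56.6 kcal/mol.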